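`CCCCC[S@@H+:3][Si-:6](C)C`

Two methyl groups sit on Si6 and a straight pentyl chain sits on S3 in the reaction as drawn: `CCCCC[S@@H+:3][Si-:6](C)C>>CCCCC[S:3][SiH:6](C)C`. As drawn, from left to right, this step is a shift of a hydrogen from sulfur to silicon in the Lewis adduct of a silylene with a single thiol molecule, the second half of the insertion into the S-H bond, computed in the gas phase.

What is the reactant? S3 is bonded to the pentyl chain, to Si6 and to H3, and it bears a formal positive charge. Si6 is bonded to S3 and to the two methyl groups, and it bears a formal negative charge.

What is the product? It carries no formal charge. S3 now has two neighbours, the pentyl chain and Si6, while Si6 has four: S3, the two methyl groups and the former H3.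

Which bonds change? The S3-H3 bond breaks and the Si6-H3 bond forms, as H3 passes from S3 to Si6.

The structures are the gas-phase ones throughout, and a solvent model is laid on them in single-point calculations; every barrier is taken from the reactant at its lowest located minimum; one level serves throughout, B3LYP-D3(BJ)/def2-SVP, and the energies are electronic. This step has a barrier of 10.3 kcal/mol in the gas phase and one of 13.7 kcal/mol in a conductor-like polarizable continuum model of acetonitrile, and the shift is +3.4 kcal/mol. Looking at all 141 counted steps of this class, the shift of the barrier has +3.7 kcal/mol as its median and +2.8 kcal/mol to +4.6 kcal/mol as the span of eight in ten; this step does not belong to those counted and lies within that span. Should a further step of the class come up, the barrier in the gas phase plus 3.7 kcal/mol serves as the estimate of the one in the conductor-like model of acetonitrile, in most cases within 0.9 kcal/mol, the farthest that the span runs from its median; the margin speaks of the shift alone and leaves open whether the continuum model is right. On the present step 10.3 kcal/mol plus 3.7 kcal/mol comes out at 14.0 kcal/mol, beside 13.7 kcal/mol computed in the conductor-like model of acetonitrile, and that leaves 0.3 kcal/mol, inside the margin; had nothing been added, 3.4 kcal/mol would lie between the two.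

How often such an estimate holds was counted on some computed cases of the class; for further cases it may hold less often.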